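Start where the forecaster started. It could see the structures, the bonds that change, the level, the medium and the question put to it. It could see no number from the calculation: no energy, no distance, no bond order. Here is what stood in front of it: `CCOc1ccc(/[N:4]=[CH:7]/[C:6](C)=[N+:5]=[N-:9])cc1>>CCOc1ccc(-[n:4]2[cH:7][c:6](C)[n:5][n:9]2)cc1`.

The step drawn here, read from left to right, is a ring closure of an alpha-diazoimine to a 1,2,3-triazole.

What can you read off the left-hand side? N4 carries a benzene ring with an ethoxy group in the para position, and N4 is drawn double to C7. C7 carries one hydrogen and is joined to C6, which bears the methyl group. C6 is drawn double to N5, and N5 is drawn double to N9, with a formal positive charge on N5 and a formal negative charge on N9. Now the right-hand side. N4, C7, C6, N5 and N9 make up a five-membered ring, the benzene ring stays on N4, the hydrogen stays on C7 and the methyl group stays on C6. Which bond has to form? N4-N9 forms, and that closes the ring.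

What would you make of this with no computer at hand? The forecaster reasoned that the lone pair of N4 would swing onto N9. It reasoned that the five chain atoms would act as one conjugated unit carrying six electrons. The forecaster argued that N9 would come in as the formally negative end and that N4 would come in as a nucleophilic nitrogen. It concluded that nothing would have to be pushed uphill in the way of charge. The closure was expected to run strongly downhill. The forecaster assumed that the main cost would be bending the chain into a ring and bringing two nitrogen atoms with lone pairs together. It reasoned that a strongly exothermic closure forming a single new sigma bond should reach its transition state early. The new nitrogen-nitrogen bond should still be long at that point. The forecaster then guessed one figure for the barrier and one for that distance.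

Now turn to the calculation. Unless something else is named, an energy here is an electronic energy at ωB97M-V/def2-TZVP on geometries from B3LYP-D3(BJ)/def2-SVP in the gas phase, and a barrier is counted from the minimum at the reactant end of the path. How much energy separates the two ends? The calculation arrives at a reaction energy in electronic energy between the minima at the two ends of the path at ωB97M-V/def2-TZVP//B3LYP-D3(BJ)/def2-SVP in the gas phase that comes to -27.1 kcal/mol. And what shape has the path between them? The path runs in one stage.

What do the surroundings do to the climb? Going from the gas phase to a conductor-like polarizable continuum model of acetonitrile at B3LYP-D3(BJ)/def2-SVP, in electronic energy, moves the barrier, counted from the minimum at the reactant end of the path, by 0.7 kcal/mol, which counts as about the same. Then a second medium. Going from the gas phase to a conductor-like polarizable continuum model of toluene at B3LYP-D3(BJ)/def2-SVP, in electronic energy, moves the barrier, counted from the minimum at the reactant end of the path, by 0.4 kcal/mol, which counts as about the same.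

And how high is the climb itself? On the geometries optimised at B3LYP-D3(BJ)/def2-SVP, the saddle point's and those of the minima on both sides, the barrier in electronic energy above the minimum at the reactant end of the path in the gas phase comes to 6.6 kcal/mol at B3LYP-D3(BJ)/def2-SVP, 7.9 kcal/mol at B3LYP-D3(BJ)/def2-TZVP, 11.0 kcal/mol at M06-2X/def2-TZVP, 6.8 kcal/mol at PBE0-D3(BJ)/def2-SVP and 8.8 kcal/mol at ωB97M-V/def2-TZVP. The blind forecast of 12.0 kcal/mol for the barrier in electronic energy above the minimum at the reactant end of the path at ωB97M-V/def2-TZVP//B3LYP-D3(BJ)/def2-SVP in the gas phase was 3.2 kcal/mol too high.

Leave the energies now and look at the bond that closes the ring. In the finished ring the optimised structure has an N4-N9 distance of 1.35 Å at the product end of the path. Back along the path stands an N4-N9 distance of 2.30 Å at the transition state. The forecast of 2.05 Å for N4-N9 was 0.25 Å too short.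

How far has the electronic structure moved by that point? You need two definitions for this. By bond order is meant the Wiberg bond order in the IAO basis, by charge the IAO charge, at B3LYP-D3(BJ)/def2-SVP. Take the two nitrogen atoms that meet. The calculation has N4 with a charge of -0.30 e at the reactant end of the path and N4 with a charge of -0.26 e at the transition state. Its partner appears as N9 with a charge of -0.09 e at the reactant end of the path and N9 with a charge of -0.05 e at the transition state.

Then the bonds of the chain. The new link shows a bond order of 0.29 for N4-N9. Around the rest of the ring you find a bond order of 1.21 for C7-C6, a bond order of 1.64 for N4-C7 and a bond order of 2.22 for N5-N9. Measured along its whole course, N4-N9 stands at 19% of its change in bond order. The blind forecast that the transition state would be early holds: this is an early transition state.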